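Question: which bonds does the step `CC(=O)[C-:5]([N+:4](CC(C)C)=[CH2:9])[C:2](C)=[O:3]>>CC(=O)[C:5]1=[C:2](C)[O:3][CH2:9][N:4]1CC(C)C` change between its labelled atoms, and what does its reaction energy come to?

The step drawn here, read from left to right, is a ring closure of an acyl azomethine ylide to a 4-oxazoline.

Two acetyl groups sit on C5, which bears the formal negative charge; C2 is the carbonyl carbon of one of them and carries its methyl group, and O3 is the carbonyl oxygen of that same group. N4, next to C5, bears the formal positive charge and an isobutyl group, and it is double-bonded to C9, a methylene end. The reactant is one open-chain molecule and holds no ring. The product is one neutral molecule with no formal charges as drawn, and it holds a five-membered ring made of O3, C9, N4, C5 and C2. One new bond stands on the product side: C9-O3 forms, between the methylene end and the carbonyl oxygen, and it closes the ring. No pair of atoms loses its connection. The other changes are changes of drawn bond multiplicity: N4-C9 drops to a single bond, C2-O3 drops to a single bond, and C5-C2 rises to a double bond. The formal negative charge on C5 and the formal positive charge on N4 are both gone on the product side.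

Both reaction energies are taken between the reactant and the product, each at its lowest located minimum, the reactant side's energy being taken off the product side's; geometries, harmonic frequencies and energies are all computed at B3LYP-D3(BJ)/def2-SVP in the gas phase; in this class one molecule becomes another. This step has an electronic reaction energy of -10.6 kcal/mol; with zero-point energy it stands at -9.9 kcal/mol: a correction of +0.7 kcal/mol. The correction is a change in zero-point energy, the energy that every vibration keeps even at absolute zero: no molecule is gained or lost here, so the correction reflects stiffer or softer vibrations, not more or fewer of them. For the 17,607 computed steps of whatever class in which one molecule becomes another, the largest with 26 non-hydrogen atoms, the corrections have their median at 0.0 kcal/mol; -0.9 kcal/mol to +1.9 kcal/mol holds four in five; without a class to go by, the rule by the count of molecules gives the estimate: the electronic reaction energy itself, with a margin of 1.9 kcal/mol. The 55 steps counted for this class have their median correction at +1.1 kcal/mol, and four in five of the corrections lie between +0.9 kcal/mol and +1.3 kcal/mol; the step told here stands under that range. The reaction energy with zero-point energy of a further step of this class is estimated as its electronic reaction energy plus 1.1 kcal/mol, the margin being 0.2 kcal/mol, and at least four in five of the counted corrections lie that near the median; neither margin says how accurate a reaction energy is at this level: each measures the spread of the correction. This step by the count of molecules: -10.6 kcal/mol unchanged, against -9.9 kcal/mol from the calculation, a gap of 0.7 kcal/mol, inside the count's margin of 1.9 kcal/mol. The class's rule, worked likewise: -10.6 kcal/mol plus 1.1 kcal/mol gives -9.5 kcal/mol, and that lies 0.4 kcal/mol from the computed -9.9 kcal/mol, outside the class's margin of 0.2 kcal/mol; on this step the class's rule is the closer of the two.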